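Start with what stands on the reacting atoms in `C=[C:9]=[C:8](C)[C:6](C)(O)[C:2](C)=O>>C=[C:9]([C:2](C)=O)/[C:8](C)=[C:6](/C)O`. C6 carries a methyl group and a hydroxyl group, and it is joined to C2, the carbonyl carbon of a ketone that also bears a methyl group. The other neighbour of C6 is C8, which has a methyl group of its own and a double bond to C9. C9 has a second double bond, to a methylene end, and holds no other group.

What has to change? Set the two sides against each other and the acetyl group has moved from C6 to C9: C2-C9 forms and C6-C2 breaks. C6-C8 rises to a double bond, C8-C9 drops to a single bond, and the hydroxyl group ends up on a carbon of a carbon-carbon double bond.

What connects the two structures? At the saddle point, C2, C6, C8 and C9 form a ring of four atoms. That saddle point and the minima on both sides were optimised at B3LYP-D3(BJ)/def2-SVP, and every other level here is a single point on those geometries.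

Two things remain open. How high is the barrier, and how far does that number differ from one level to another? The level is B3LYP-D3(BJ)/def2-SVP in the gas phase and the energies are given in electronic energy, unless something else is named; a barrier is counted from the minimum at the reactant end of the path. The calculation gives this step a barrier of 57.4 kcal/mol in electronic energy above the minimum at the reactant end of the path at B3LYP-D3(BJ)/def2-SVP in the gas phase. The step as a whole carries a reaction energy of -20.2 kcal/mol in electronic energy between the minima at the two ends of the path at B3LYP-D3(BJ)/def2-SVP in the gas phase.

Those two numbers belong to one level, and a careful reader asks what the others give. What comes out when the basis set stays as it was? The first single point yields a barrier of 57.6 kcal/mol in electronic energy above the minimum at the reactant end of the path at B3LYP/def2-SVP//B3LYP-D3(BJ)/def2-SVP in the gas phase. For the step as a whole there is a reaction energy of -20.8 kcal/mol in electronic energy between the minima at the two ends of the path at B3LYP/def2-SVP//B3LYP-D3(BJ)/def2-SVP in the gas phase. Going from B3LYP-D3(BJ)/def2-SVP to B3LYP/def2-SVP//B3LYP-D3(BJ)/def2-SVP, in electronic energy in the gas phase, moves the barrier, counted from the minimum at the reactant end of the path, by 0.2 kcal/mol, which counts as about the same.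

What happens with another basis set in the name? The next single point puts the step at a barrier of 63.0 kcal/mol in electronic energy above the minimum at the reactant end of the path at M06-2X/def2-TZVP//B3LYP-D3(BJ)/def2-SVP in the gas phase. The two ends of the step stand at a reaction energy of -14.0 kcal/mol in electronic energy between the minima at the two ends of the path at M06-2X/def2-TZVP//B3LYP-D3(BJ)/def2-SVP in the gas phase. Going from B3LYP-D3(BJ)/def2-SVP to M06-2X/def2-TZVP//B3LYP-D3(BJ)/def2-SVP, in electronic energy in the gas phase, raises the barrier, counted from the minimum at the reactant end of the path, by 5.6 kcal/mol.

One level is left to check, with the basis set of the one before it. Its single point puts the step at a barrier of 62.4 kcal/mol in electronic energy above the minimum at the reactant end of the path at ωB97M-V/def2-TZVP//B3LYP-D3(BJ)/def2-SVP in the gas phase. The two ends stand at a reaction energy of -13.6 kcal/mol in electronic energy between the minima at the two ends of the path at ωB97M-V/def2-TZVP//B3LYP-D3(BJ)/def2-SVP in the gas phase. Going from B3LYP-D3(BJ)/def2-SVP to ωB97M-V/def2-TZVP//B3LYP-D3(BJ)/def2-SVP, in electronic energy in the gas phase, raises the barrier, counted from the minimum at the reactant end of the path, by 5.1 kcal/mol.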